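`O[CH:7]=[O:9].[H]/[N:1]=[C:4](\C)N`

The ring in which the bonds of this step change holds four atoms at the saddle point, N1, C7, O9 and C4, two from each molecule of the reaction `O[CH:7]=[O:9].[H]/[N:1]=[C:4](\C)N>>C[C@@:4]1(N)[O:9][C@@H:7](O)[NH:1]1`. The bonds that change in this step: a carbon-nitrogen bond forms, a carbon-oxygen bond forms, a carbon-nitrogen double bond becomes a single bond and a carbon-oxygen double bond becomes a single bond; the members of its class, steps that start from two molecules, drawn from a public data set and recomputed here, share this pattern. Of a structure only the changing bonds, and which of them have an atom in common, decide on membership; 9 non-hydrogen atoms is the largest member's size.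

Formic acid, `[O:9]=[CH:7]O`, brings C7 and O9. C7 is the acid carbon: it carries a hydrogen and a hydroxyl group, and O9 is its carbonyl oxygen, bound to no other atom. Acetamidine, `[H]/[N:1]=[C:4](\C)N`, brings C4 and N1. C4 is the amidine carbon: it carries a methyl group and an amino group, and N1 is its imine nitrogen, which carries a hydrogen. The two molecules join crosswise. The new bond N1-C7 links the imine nitrogen to the acid carbon, and the new bond C4-O9 links the carbonyl oxygen to the amidine carbon. C7-O9 drops to a single bond, and C4-N1 drops to a single bond. In the product, `C[C@:4]1(N)[NH:1][C@H:7](O)[O:9]1`, the new ring is saturated, with O9 and N1 each bridging C4 and C7. Each ring carbon now bears one ring oxygen and one ring nitrogen beside the groups it brought, O9 is an ether oxygen, and N1 is an amine nitrogen with its hydrogen.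

One level throughout, B3LYP-D3(BJ)/def2-SVP, gas phase, geometries and harmonic frequencies included; in this class two molecules meet at the saddle point; each barrier is taken from the separated molecules. A barrier with zero-point energy is the electronic barrier plus the change in the energy that vibrations retain at absolute zero. This step's barrier goes from 34.0 kcal/mol in electronic energy to 35.5 kcal/mol with zero-point energy: by +1.5 kcal/mol. In the 46 steps counted for this class the median correction is +1.6 kcal/mol, four in five from +0.9 kcal/mol to +2.3 kcal/mol; this step's correction lies inside that range. An estimate for a further step of the class: its electronic barrier and 1.6 kcal/mol on top, give or take 0.7 kcal/mol; at least four counted steps in five bear that out. Applied here the rule yields 35.6 kcal/mol, the calculation 35.5 kcal/mol; that leaves 0.1 kcal/mol, which is inside the margin.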